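I start with what the forecaster could see. It had the two drawn molecules, the list of bonds that change, the level and the medium. It had no number of the calculation: no energy, no length, no bond order.

Let me set the pieces out myself. Partner A is `NC1C[NH:4][C:6]1(N)[OH:3]`, which bears O3, N4, C6 and H3, and partner B is `[CH2:8]=[N:1]C`, which bears N1 and C8. The whole step is `NC1C[NH:4][C:6]1(N)[OH:3].C[N:1]=[CH2:8]>>C[N:1]([CH3:8])[NH:4]CC(N)[C:6](N)=[O:3]`. Partner A holds a ring of four atoms, and C6 in that ring carries both a hydroxyl group and an amino group. Partner B is a small imine with a methyl group on N1. Two bonds form: C8-H3 forms and N1-N4 forms. Two bonds break: O3-H3 breaks and N4-C6 breaks. C6-O3 rises to a double bond. C8-N1 drops to a single bond. The reacting atoms close a ring of six atoms at the saddle point.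

Now the forecaster's reasoning, kept short. The forecaster pictured a single cyclic transfer around these six atoms. It reasoned that opening the small ring and making an amide group at C6 would push the step along. The forecaster argued that the new nitrogen-nitrogen bond would be weak. It thought that the ring nitrogen would get no help as a nucleophile. It reasoned that moving a hydroxyl hydrogen onto carbon would be costly, since the imine carbon should accept it poorly. From this balance it guessed its barrier. The forecaster reasoned that the hydrogen transfer would be fairly advanced at the saddle point, with O3-H3 expected to be stretched and C8-H3 expected to be still long. It thought that the energy release would pull the nitrogen-nitrogen and ring-opening coordinates back, so that the transition state should be central overall.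

I turn to the calculation. Geometry comes before energy. The hydrogen sits between its two hosts, and the optimised saddle point has a C8-H3 distance of 1.34 Å at the transition state. The forecast of 1.40 Å for C8-H3 came out 0.06 Å too long, which counts as a hit. On the oxygen side I begin from an O3-H3 distance of 0.99 Å at the reactant end of the path, and the saddle point shows an O3-H3 distance of 1.32 Å at the transition state. For this bond, the forecast of 1.20 Å for O3-H3 came out 0.12 Å too short, which counts as a hit. The motion along the reaction coordinate has a single imaginary frequency of 1471i cm-1. I check which stretches carry it: of the stretching of the four forming and breaking bonds in the imaginary mode, C8-H3 makes up 51%, and of the stretching of the four forming and breaking bonds in the imaginary mode, O3-H3 makes up 48%.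

Next the heavy atoms. I find an N1-N4 distance of 1.88 Å at the transition state and an N4-C6 distance of 1.58 Å.

I need an energy now, and I fix the convention beforehand: the level is ωB97M-V/def2-TZVP//B3LYP-D3(BJ)/def2-SVP in the gas phase and the energies are given in electronic energy, unless something else is named; a barrier is counted from the complex of the two partners. How high is the climb? On the geometries optimised at B3LYP-D3(BJ)/def2-SVP, the saddle point's and those of the minima on both sides, the barrier in electronic energy above the complex of the two partners in the gas phase comes to 70.0 kcal/mol at B3LYP-D3(BJ)/def2-SVP, 76.9 kcal/mol at M06-2X/def2-TZVP and 76.1 kcal/mol at ωB97M-V/def2-TZVP. As to that height, the blind forecast of 38.0 kcal/mol for the barrier in electronic energy above the complex of the two partners at ωB97M-V/def2-TZVP//B3LYP-D3(BJ)/def2-SVP in the gas phase came out 38.1 kcal/mol too low. The far end of the path lies at a reaction energy of -10.2 kcal/mol in electronic energy between the minima at the two ends of the path at ωB97M-V/def2-TZVP//B3LYP-D3(BJ)/def2-SVP in the gas phase.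

What remains is how far each bond has come. A word on the measures: charges are IAO charges and bond orders are Wiberg bond orders in the IAO basis, at B3LYP-D3(BJ)/def2-SVP. C8-H3 has made 52% of its change in bond order at the transition state, and O3-H3 has made 51% of its change in bond order. N1-N4 has made 52% of its change in bond order. Then the ring bond: N4-C6 has made 19% of its change in bond order. Along the path O3-H3 changes before N4-C6. The four forming and breaking bonds have made 44% of their change in bond order on average at the transition state. Where on the path does the saddle point stand? The blind forecast that the transition state would be central holds: this is a central transition state.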